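`C[C:9](C)=[N+:5]=[N-:1].COC(=O)O[CH:4]=[C:7](C)C`

Two methyl groups sit on C9, the carbon end of the diazo unit, and N1 at the far end carries no group. On the alkene, C4 bears one hydrogen and the carbonate oxygen, while C7 bears two methyl groups. The step as drawn is `C[C:9](C)=[N+:5]=[N-:1].COC(=O)O[CH:4]=[C:7](C)C>>COC(=O)O[CH:4]1[C:9](C)(C)[N:5]=[N:1][C:7]1(C)C`.

The step drawn here, read from left to right, is a 1,3-dipolar cycloaddition of a diazo compound to an alkene.

Which bonds change? C9-C4 and N1-C7 form. C9-N5 drops to a single bond, and so does C4-C7. The product holds a five-membered ring of C4, C9, N5, N1 and C7.

What can the structures say about the height of the barrier? The forecaster judged both partners electron-rich and the orbital match between them mediocre. It thought the carbonate oxygen too weak a donor to rescue that match. The forecaster expected the quaternary centres at C9 and C7 to add to the barrier. It concluded that the barrier should stand above that of a diazoalkane adding to an activated acceptor. It reasoned that the reactive diazo partner should keep the step accessible.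

And the energy of the whole step? The forecaster reasoned that two strong sigma bonds should replace one carbon-carbon pi bond and the weaker pi system of the diazo group. It thought the diazo reactant high in energy. It expected the two gem-dimethyl carbons to trim the energy released.

How high is the barrier, then? Unless the sentence names something else, read every energy as electronic energy at ωB97M-V/def2-TZVP on geometries from B3LYP-D3(BJ)/def2-SVP in the gas phase and every barrier as measured from the separated molecules. The calculation gives a 12.9 kcal/mol barrier at ωB97M-V/def2-TZVP//B3LYP-D3(BJ)/def2-SVP in the gas phase, in electronic energy, above the separated molecules. The blind forecast of 21.0 kcal/mol for the barrier in electronic energy above the separated molecules at ωB97M-V/def2-TZVP//B3LYP-D3(BJ)/def2-SVP in the gas phase proved 8.1 kcal/mol too high.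

What do the other kinds of energy give for the same saddle point? Next comes a 14.2 kcal/mol barrier at ωB97M-V/def2-TZVP//B3LYP-D3(BJ)/def2-SVP in the gas phase, in electronic energy with zero-point energy, above the separated molecules. After it stands a 13.4 kcal/mol barrier at ωB97M-V/def2-TZVP//B3LYP-D3(BJ)/def2-SVP in the gas phase, in enthalpy, above the separated molecules. The step to free energy brings a 28.0 kcal/mol barrier at ωB97M-V/def2-TZVP//B3LYP-D3(BJ)/def2-SVP in the gas phase, in free energy (harmonic, 1 atm), above the separated molecules. Treating the low modes differently gives a 28.3 kcal/mol barrier at ωB97M-V/def2-TZVP//B3LYP-D3(BJ)/def2-SVP in the gas phase, in free energy (low modes after Grimme, 1 atm), above the separated molecules.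

One choice remains open for a free energy. For dissolved molecules the standard state of a free energy is a fixed reference concentration, the same for every species, at which the energy is counted. That choice yields a 26.1 kcal/mol barrier at ωB97M-V/def2-TZVP//B3LYP-D3(BJ)/def2-SVP in the gas phase, in free energy (harmonic, 1 M), above the separated molecules. With the low modes treated as before, the figure is a 26.4 kcal/mol barrier at ωB97M-V/def2-TZVP//B3LYP-D3(BJ)/def2-SVP in the gas phase, in free energy (low modes after Grimme, 1 M), above the separated molecules.

Which numbers do other levels give on the same geometries? On the geometries optimised at B3LYP-D3(BJ)/def2-SVP, the saddle point's and those of the minima on both sides, the barrier in electronic energy above the separated molecules in the gas phase comes to 9.4 kcal/mol at B3LYP-D3(BJ)/def2-SVP, 11.6 kcal/mol at M06-2X/6-311+G(d,p), 12.7 kcal/mol at ωB97X-D/def2-SVP and 12.9 kcal/mol at ωB97M-V/def2-TZVP. Set beside the starting level, from B3LYP-D3(BJ)/def2-SVP to M06-2X/6-311+G(d,p)//B3LYP-D3(BJ)/def2-SVP the barrier, counted from the separated molecules, rises by 2.2 kcal/mol; both barriers are in electronic energy in the gas phase. From B3LYP-D3(BJ)/def2-SVP to ωB97X-D/def2-SVP//B3LYP-D3(BJ)/def2-SVP the barrier, counted from the separated molecules, rises by 3.3 kcal/mol; both barriers are in electronic energy in the gas phase.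

What does a surrounding continuum do? In the calculation, the barrier, counted from the separated molecules, rises by 1.5 kcal/mol on the way from the gas phase into a conductor-like polarizable continuum model of acetonitrile, at B3LYP-D3(BJ)/def2-SVP, in electronic energy. With the other model of that medium, the barrier, counted from the separated molecules, moves by 0.7 kcal/mol on the way from the gas phase into the SMD (solvation model based on density) continuum model of acetonitrile, at B3LYP-D3(BJ)/def2-SVP, in electronic energy: the two values count as about the same. For the second medium, the barrier, counted from the separated molecules, moves by 0.8 kcal/mol on the way from the gas phase into a conductor-like polarizable continuum model of toluene, at B3LYP-D3(BJ)/def2-SVP, in electronic energy: the two values count as about the same. Its other model completes the set: the barrier, counted from the separated molecules, moves by 0.6 kcal/mol on the way from the gas phase into the SMD (solvation model based on density) continuum model of toluene, at B3LYP-D3(BJ)/def2-SVP, in electronic energy: the two values count as about the same.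

Where does the step lead? The path ends with a -37.8 kcal/mol reaction energy at ωB97M-V/def2-TZVP//B3LYP-D3(BJ)/def2-SVP in the gas phase, in electronic energy, between the minima at the two ends of the path. The geometries' own method has a -26.8 kcal/mol reaction energy at B3LYP-D3(BJ)/def2-SVP in the gas phase, in electronic energy, between the minima at the two ends of the path. The free partners give a -43.8 kcal/mol reaction energy at ωB97M-V/def2-TZVP//B3LYP-D3(BJ)/def2-SVP in the gas phase, in electronic energy, between the separate, relaxed molecules of the two sides. The blind forecast of -33.0 kcal/mol for the reaction energy in electronic energy between the separate, relaxed molecules of the two sides at ωB97M-V/def2-TZVP//B3LYP-D3(BJ)/def2-SVP in the gas phase proved 10.8 kcal/mol too high.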